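How high is the barrier when an amide turns about its carbon-nitrogen bond? Start with the drawings: compound P is `C([C@H:2]([NH:6]C(=O)OC(C)(C)C)[C:5](=[O:4])[N:3]1[CH2:8][C@H](Oc2c3ccc(OC)cc3nc(c2)-c2ccccc2)C[C@H:7]1[C:1](O)=O)(C)(C)C`, and compound Q is `[CH:10]1([C:11](=[O:14])[N:13]2[CH2:12]COC[CH2:9]2)CCN(CC1)c1ncnc2sc(c(c21)C)C`. The step, each time, is a turn around the bond from carbon to nitrogen in a tertiary amide. In both drawings the carbonyl carbon of the axis is bonded to a ring nitrogen: C5-N3 in compound P, where N3 belongs to a pyrrolidine ring, and C11-N13 in compound Q, where N13 belongs to a morpholine ring. Behind both energies and geometries stands a neural network potential named OrbMol v2. Now look at what differs around each axis. In compound P, C7 carries a carboxylic acid and C8 is a ring methylene, while C5 is bonded to C2, which holds a tert-butyl group and a nitrogen bearing H6 and a tert-butoxycarbonyl group. In compound Q, C11 is bonded to C10, a ring carbon of a piperidine. The molecules differ in more than the groups next to the axis. Compound P also has a quinoline with methoxy and phenyl groups, joined through an ether oxygen to the pyrrolidine ring, and compound Q has a dimethyl thienopyrimidine joined to the piperidine nitrogen. The zero is the starting form, in gas-phase electronic energy. The turn about C5-N3 passes through a saddle point 20.7 kcal/mol above the start for compound P. A single starting conformer stands behind each barrier. In the starting form C7 of compound P stands on the side of O4, and in the final form C8 does. C5-N3 of compound P goes from 1.36 Å in the starting form to 1.44 Å at the top of the barrier and to 1.38 Å in the final form. The contact H6···N3 of compound P moves from 3.6 Å through 2.3 Å at the top of the barrier to 2.6 Å. The group joined through C7-C1 of compound P turns as well, and C5-C2 of compound P turns as well on the way. The step of compound P ends 10.4 kcal/mol above its start. OrbMol v2 mimics ωB97M-V in def2-TZVPD. The turn about C11-N13 meets a barrier of 14.5 kcal/mol for compound Q. The side of O14 of compound Q is held by C9 in the starting form and by C12 in the final form. C9 and C12 of compound Q are alike in the drawing, so any gap between the ends comes from the shape of the rest. The end of compound Q lies at 0.0 kcal/mol against the start, which counts as level. In the starting form C11-N13 of compound Q is 1.36 Å, at the top of the barrier 1.44 Å, in the final form 1.36 Å. The total of the bond angles around N13 of compound Q is 360° in the starting form, about 335° at the top of the barrier and 360° in the final form. At the top of the barrier C9 and C12 of compound Q straddle the carbonyl plane and lean toward O14. At the top of the barrier the torsion angle O14-C11-N13-C9 of compound Q comes to 61°; it is about 0° in the starting form and about -175° in the final form. The torsion O14-C11-N13-C12 of compound Q moves from about -175° through -64° at the top of the barrier to about 0°. C11-O14 of compound Q moves from 1.22 Å through 1.20 Å at the top of the barrier to 1.22 Å, and C11-C10 of compound Q goes from 1.52 Å in the starting form to 1.51 Å at the top of the barrier and to 1.52 Å in the final form. A single saddle point was located per molecule, and more may exist. Now put the barriers together. Compound P has the higher barrier, 6.2 kcal/mol above that of compound Q.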